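Which bonds have to be made and broken in `O=[C:4]=[CH:3]C(F)(F)F.CC(C)(C)OC[CH:2]=[O:9]>>CC(C)(C)OC[C@@H:2]1[C@@H:3](C(F)(F)F)[C:4](=O)[O:9]1`?

As drawn, from left to right, this step is a [2+2] cycloaddition of a ketene with a carbonyl compound to a beta-lactone.

Let us take the bonds one at a time. Two bonds form, C3-C2 and C4-O9, and each of them joins an atom of one molecule to an atom of the other. No bond breaks outright. Instead, two double bonds lose one of their two links: C3-C4 drops to a single bond, and C2-O9 drops to a single bond.

Now look at the molecules that carry these bonds. In the ketene `O=[C:4]=[CH:3]C(F)(F)F`, C4 stands between two double bonds, one to C3 and one to an oxygen atom that has no label. C4 bears no hydrogen. C3 bears one hydrogen and a trifluoromethyl group. That oxygen on C4 keeps its double bond all the way through the step, and none of the bonds of the trifluoromethyl group is among those that change.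

The partner `CC(C)(C)OC[CH:2]=[O:9]` is an aldehyde. Its C2 is doubly bonded to O9 and bears one hydrogen and a methylene group. The methylene group is joined to an ether oxygen, and that oxygen carries a tert-butyl group. This side chain also has no bond among those that change.

The product has a new four-membered ring, made up of C2, C3, C4 and O9. O9 is now the ring oxygen, bonded to both C2 and C4. C4 bears the carbonyl oxygen of the lactone. C3 bears its hydrogen and the trifluoromethyl group, and C2 bears its hydrogen and the tert-butoxymethyl side chain. C2 and C3 are both stereocentres, each drawn with a defined configuration.

In this class two molecules meet at the saddle point; level, geometries and harmonic frequencies: B3LYP-D3(BJ)/def2-SVP; ideal gases, 298.15 K, 1 atm each; barriers count from the separated molecules.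

The Gibbs free energy of activation is the electronic barrier plus the changes in zero-point energy and thermal enthalpy, plus the entropy term, which is minus the temperature times the change in entropy.

A correction of +13.9 kcal/mol leads from 19.0 kcal/mol in electronic energy to 32.9 kcal/mol in free energy.

The entropy term alone comes to +12.9 kcal/mol: at the saddle point two molecules move as one unit, and free motion has turned into vibration.

In the 380 reactions counted for this class the median correction is +14.2 kcal/mol, four in five from +13.6 kcal/mol to +15.1 kcal/mol; here it lies inside that range.

Adding 14.2 kcal/mol to the electronic barrier of each of these reactions gave the one in free energy to within 0.9 kcal/mol in at least four cases in five: the margin to keep.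

Here: 19.0 kcal/mol plus 14.2 kcal/mol makes 33.2 kcal/mol, against 32.9 kcal/mol computed: 0.3 kcal/mol apart, inside the margin.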